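I begin with the drawing: `CN1O[C@H](n2cc(-c3ccccc3)nn2)C[C@@H]1C[OH:3].CN(C)c1cc[n+:1]([C:4](C)=O)cc1.C[C:7](=O)[O-:2]>>CN1O[C@H](n2cc(-c3ccccc3)nn2)C[C@@H]1C[O:3][C:4](C)=O.C[C:7](=O)[OH:2].CN(C)c1cc[n:1]cc1`.

I fix the groups. O3 is the hydroxyl oxygen of the substrate, and it carries H3. O3 sits on a methylene group, and that methylene sits on a ring carbon. The substrate's ring has five atoms, with a nitrogen and an oxygen bonded to each other. C4 is the carbonyl carbon of the acetyl dimethylaminopyridinium. C4 bears a methyl group and a doubly bonded oxygen, and it is bonded to N1. N1 is the ring nitrogen with the positive charge, and the dimethylamino group stands opposite it on that ring. O2 is the acetate oxygen with the negative charge, and it is bonded to C7.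

The step is an acyl transfer from an acyl pyridinium ion to an alcohol, with a carboxylate taking the proton.

Now the bonds. O3-C4 forms. H3-O2 forms. C4-N1 breaks. O3-H3 breaks.

One note for what comes: the Wiberg bond orders are those of GFN2-xTB.

I have three open questions. How long is each of these bonds at the saddle point? Does H3 stand nearer to O2 or to O3 there? How much bond order remains in C4-N1 there?

I take the two bonds that break in the reactant, with C4-N1 measuring 1.48 Å at the reactant end and O3-H3 measuring 1.01 Å at the reactant end of the path.

Now the saddle point. The calculation has lengths of 2.01 Å for O3-C4 and 1.18 Å for H3-O2 and 1.52 Å for C4-N1 and 1.23 Å for O3-H3 at the transition state.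

I turn to the carbon bonds, which show an O3-C4 bond order of 0.27 and a C4-N1 bond order of 0.83.

For H3, I read an H3-O2 bond order of 0.47 and an O3-H3 bond order of 0.35.

What about the acetate itself? Its oxygen O2 shows a C7-O2 bond order of 1.32.

I check the new bonds in the product, with an O3-C4 separation of 1.37 Å at the product end and H3-O2 measuring 0.98 Å at the path's product end.

Only now do I ask about energy. How high is the climb, and where does the step finish?

The geometries and energies rest on a neural network potential named OrbMol v2. The potential was trained to match ωB97M-V with def2-TZVPD. The electronic energies were corrected by a small network trained on similar steps at the potential's target DFT level.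

For the energies, values are gas-phase electronic energy, counted from the minimum on the reactant side; at the reactant end the molecules form one complex.

This step has a barrier of 4.7 kcal/mol. One conformer and arrangement of the partners was followed, and a lower one may exist.

For the finish, I have a reaction energy that comes to -17.0 kcal/mol between the minima at either end, the products staying together as one complex. Electronic energies hold no zero-point energy, and a hydrogen moves in this step. The path ends with the pyridine off the carbon, and a shallow adduct in between cannot be ruled out at the reference level.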